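In `COC(=O)[c:5]1oc(=O)[cH:4][cH:7][cH:9]1.CC(=O)[C:8]#[CH:2]>>COC(=O)[C@@:5]12OC(=O)[C@@H:4]([CH:7]=[CH:9]1)[C:8](C(C)=O)=[CH:2]2`, C5 of the six-membered pyrone ring carries the ester group and is bonded to the ring oxygen, C4 stands next to the ring carbonyl, and C7 and C9 each bear a hydrogen. On the alkyne, C8 carries the acetyl group and C2 bears a hydrogen. As drawn, from left to right, this step is a Diels-Alder reaction of a 2-pyrone with an alkyne. Two bonds form, C4-C8 and C5-C2. In the drawn product C7-C9 rises to a double bond, C4-C7 and C9-C5 drop to single bonds, and C8-C2 drops from a triple to a double bond.

The forecaster reasoned that disrupting the conjugation of the lactone ring would be part of the cost of the step. The acetyl group should activate the triple bond. The pyrone should also be electron-poor through its ester group and ring carbonyl, so the two partners would not be strongly complementary. The forecaster expected only modest charge-transfer stabilization. An alkyne was thought to be a less willing partner than an alkene. The barrier should therefore lie clearly above that of a simple diene with a simple activated alkene. The forecaster reasoned that turning two pi bonds into two sigma bonds should be strongly favorable. It expected the lost delocalization of the pyrone and the bicyclic lactone framework to take back part of that gain, and it expected a downhill step all the same.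

Turning to energies, the level is ωB97M-V/def2-TZVP//B3LYP-D3(BJ)/def2-SVP in the gas phase and the energies are given in electronic energy, unless something else is named; a barrier is counted from the separated molecules. For this saddle point the calculation gives a barrier of 18.3 kcal/mol in electronic energy above the separated molecules at ωB97M-V/def2-TZVP//B3LYP-D3(BJ)/def2-SVP in the gas phase. The blind forecast of 28.0 kcal/mol for the barrier in electronic energy above the separated molecules at ωB97M-V/def2-TZVP//B3LYP-D3(BJ)/def2-SVP in the gas phase lies 9.7 kcal/mol over the calculated value.

The bare electronic energy is the starting point for the other kinds of energy. The first correction leaves a barrier of 19.0 kcal/mol in electronic energy with zero-point energy above the separated molecules at ωB97M-V/def2-TZVP//B3LYP-D3(BJ)/def2-SVP in the gas phase. The enthalpy of activation is the difference in enthalpy between the saddle point and the separated molecules, with the zero-point and thermal terms included. On that footing the step has a barrier of 18.5 kcal/mol in enthalpy above the separated molecules at ωB97M-V/def2-TZVP//B3LYP-D3(BJ)/def2-SVP in the gas phase. Passing to free energy brings a barrier of 32.1 kcal/mol in free energy (harmonic, 1 atm) above the separated molecules at ωB97M-V/def2-TZVP//B3LYP-D3(BJ)/def2-SVP in the gas phase. At the level of the geometry itself, going from electronic energy to free energy (harmonic, 1 atm) at B3LYP-D3(BJ)/def2-SVP in the gas phase raises the barrier, counted from the separated molecules, by 13.8 kcal/mol. The treatment of the low modes enters next, with a barrier of 32.9 kcal/mol in free energy (low modes after Grimme, 1 atm) above the separated molecules at ωB97M-V/def2-TZVP//B3LYP-D3(BJ)/def2-SVP in the gas phase. The choice of standard state comes last and yields a barrier of 30.2 kcal/mol in free energy (harmonic, 1 M) above the separated molecules at ωB97M-V/def2-TZVP//B3LYP-D3(BJ)/def2-SVP in the gas phase, and with the low-mode treatment a barrier of 31.0 kcal/mol in free energy (low modes after Grimme, 1 M) above the separated molecules at ωB97M-V/def2-TZVP//B3LYP-D3(BJ)/def2-SVP in the gas phase.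

The same geometries can also be carried to other levels, and the barrier in electronic energy above the separated molecules in the gas phase, always with the saddle point and the minima on both sides as optimised at B3LYP-D3(BJ)/def2-SVP, comes to 14.4 kcal/mol at B3LYP-D3(BJ)/def2-SVP, 24.0 kcal/mol at B3LYP/6-31G(d), 16.0 kcal/mol at M06-2X/6-31G(d) and 18.3 kcal/mol at ωB97M-V/def2-TZVP. In turn, set against B3LYP-D3(BJ)/def2-SVP, B3LYP/6-31G(d)//B3LYP-D3(BJ)/def2-SVP raises the barrier, counted from the separated molecules, by 9.6 kcal/mol, both in electronic energy in the gas phase. Likewise, set against B3LYP-D3(BJ)/def2-SVP, M06-2X/6-31G(d)//B3LYP-D3(BJ)/def2-SVP raises the barrier, counted from the separated molecules, by 1.6 kcal/mol, both in electronic energy in the gas phase.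

The path ends with a reaction energy in electronic energy between the minima at the two ends of the path at ωB97M-V/def2-TZVP//B3LYP-D3(BJ)/def2-SVP in the gas phase that comes to -33.8 kcal/mol. The optimisation level has a reaction energy in electronic energy between the minima at the two ends of the path at B3LYP-D3(BJ)/def2-SVP in the gas phase that comes to -29.2 kcal/mol. The separate molecules have a reaction energy in electronic energy between the separate, relaxed molecules of the two sides at ωB97M-V/def2-TZVP//B3LYP-D3(BJ)/def2-SVP in the gas phase that comes to -41.0 kcal/mol. The blind forecast of -24.0 kcal/mol for the reaction energy in electronic energy between the separate, relaxed molecules of the two sides at ωB97M-V/def2-TZVP//B3LYP-D3(BJ)/def2-SVP in the gas phase lies 17.0 kcal/mol over the calculated value.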